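`C[C:9](C)([O:1]O)[CH2:4][OH:3]`

What has to be made and broken among C9, C4, O1 and O3 in `C[C:9](C)([O:1]O)[CH2:4][OH:3]>>C[C:9](C)([OH:3])[CH2:4][O:1]O`? In this step two carbon-oxygen bonds form and two carbon-oxygen bonds break; the steps of its class, steps that start from one molecule, taken from two public data sets and computed anew, all share this pattern of bonds between the same elements. Of a structure only the changing bonds, and which of them have an atom in common, decide on membership; 9 non-hydrogen atoms is the largest member's size.

What is the reactant? It is one open-chain molecule, an alcohol and a hydroperoxide at once. C9 carries no hydrogen: its four neighbours are two methyl groups, the methylene carbon C4 and O1. O1 is the inner oxygen of the hydroperoxy group, and the outer oxygen of that group carries the hydrogen. C4 carries two hydrogens and O3, and O3 is the oxygen of a primary hydroxyl group.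

Where does each oxygen go? C9-O1 breaks and C4-O3 breaks; C9-O3 forms and C4-O1 forms. Each of the two oxygens leaves one carbon for the other, O1 with its outer oxygen and that oxygen's hydrogen, O3 with its own hydrogen.

What do the reacting atoms make at the saddle point? There C9, O1, C4 and O3 form a ring of four atoms.

What is new in the product, `C[C:9](C)([OH:3])[CH2:4][O:1]O`? C9 now bears the hydroxyl group through O3, which makes a tertiary alcohol, and the methylene carbon C4 now bears the hydroperoxy group through O1.

Geometries from B3LYP-D3(BJ)/def2-SVP; on them electronic energies in the gas phase, barriers from the minimum at the reactant end of the path.

This step's barrier is 86.4 kcal/mol at M06-2X/def2-TZVP and 80.6 kcal/mol at ωB97M-V/def2-TZVP: it moves by -5.8 kcal/mol. Of its class 127 steps are computed alike: for them that move has a median of -5.4 kcal/mol, and eight of ten lie between -6.3 kcal/mol and -3.8 kcal/mol: this step lies inside that span. An estimate for a next step of the class computed alike: its barrier at M06-2X/def2-TZVP and the class's median on top, 1.6 kcal/mol either way, for the barrier at ωB97M-V/def2-TZVP; eight of ten or more of the counted steps bear that out. For this step the sum of 86.4 kcal/mol and the median is 81.0 kcal/mol; the barrier at ωB97M-V/def2-TZVP is 80.6 kcal/mol, 0.4 kcal/mol away, within the allowance; without the median the distance is 5.8 kcal/mol. This step is one of the 127 steps counted.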